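`C=N[C:3](=O)[CH2:7][CH3:1]>>[CH2:1]=[CH2:7].C=N[CH:3]=O` The reactant is an acyl imine whose carbonyl carbon bears an ethyl group; the products are ethene and the formyl imine. As drawn, C3-H1 forms, while C1-H1 and C7-C3 break. Which bond has come furthest at the transition state: that from the methyl carbon to its migrating hydrogen, or that from the methylene carbon to the carbonyl carbon?

For ethene and the formyl imine, at the product end of the path the product molecules lie side by side in one complex.

Bond by bond, the Wiberg order (IAO basis, at B3LYP-D3(BJ)/def2-SVP) at the reactant end of the path, then at the transition state, then at the product end: C3-H1 0.00, 0.57, 0.89; C1-H1 0.96, 0.26, 0.00; C7-C3 0.97, 0.55, 0.00; C7-C1 1.02, 1.25, 2.03. C1-H1 joins the methyl carbon of the ethyl group to the hydrogen that ends on the carbonyl carbon, and C7-C3 ties the methylene carbon to the carbonyl group; among the bonds that form or break the one furthest along at the transition state is C1-H1, which breaks, at 73% of its change in bond order; the one least far along is C7-C3, which breaks, at 44%. C1-H1 makes up 57% of the stretching of the three forming and breaking bonds in the transition state's imaginary mode (1445i cm-1): the largest share.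

The IAO charges on the named atoms, at B3LYP-D3(BJ)/def2-SVP, in e, again at the reactant end of the path, the transition state and the product end: H1 0.13, 0.04, 0.10; C1 -0.38, -0.14, -0.28; C7 -0.28, -0.34, -0.28; C3 0.44, 0.35, 0.33. C1 is the terminal carbon of the ethyl group, a methyl carbon in the reactant and a methylene end of ethene in the product, and of the three places it is at the transition state that C1 is most positive: by 0.24 e against the reactant end of the path, by 0.14 e against the product end. Summed without regard to sign, the charge on the named atoms is smaller at the transition state than at either end of the path. Added up over the changing bonds that end at one atom, the Wiberg orders at the reactant end of the path, at the transition state and at the product end come to: C1 (C1-H1 and C7-C1): 1.98, 1.51, 2.03, lowest at the transition state. Lowest at the transition state, by 0.10 or more against both ends, in 84, neither lowest nor highest by that much in 15, highest in 1: that is how the sum of the orders of an atom's changing bonds stands in every 100 labelled carbon and hydrogen atoms, in the steps computed for this set as this one was, that have two or more such bonds and are more positive at the transition state than at either end of the path; C1 is among the 84 with the lowest sum at the transition state.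

For the cleavage of the ethyl group from the carbonyl carbon the calculation gives a 97.7 kcal/mol barrier in electronic energy above the minimum at the reactant end of the path at ωB97M-V/def2-TZVP//B3LYP-D3(BJ)/def2-SVP in the gas phase.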